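Bonds to make and break in `COCc1cnc[c:8]([N:5]=[N+:1]=[N-:4])[n:7]1>>COCc1cnc[c:8]2[n:5][n:1][n:4][n:7]12`: N7-N4 forms, and nothing is drawn as breaking. N7 is the ring nitrogen next to C8, and N4 is the end nitrogen of the azide chain on C8, so the chain N5, N1, N4 gets tied to the ring at both of its ends. C8-N5 gains double-bond character. The left side carries a formal plus on N1 and a formal minus on N4, and the right side carries no formal charges. The product has a five-membered ring of four nitrogens and one carbon, fused to the old six-membered ring. The methoxymethyl group is drawn alike on both sides.

The step drawn here, read from left to right, is an azide-tetrazole ring closure.

I have one set of structures to work with: the saddle point and the minima on both sides were optimised at B3LYP-D3(BJ)/def2-SVP, and every other level is a single point on those geometries. What do I want from them? How high is the barrier at the geometry's own level, what do the other levels give on those same structures, how far does each sit from the reference, and what sign does the reaction energy take each time?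

Unless something else is named, an energy here is an electronic energy at B3LYP-D3(BJ)/def2-SVP in the gas phase and a barrier is counted from the reactant at its lowest located minimum. Reference values go down here for later. The saddle point sits at a barrier of 21.4 kcal/mol above the reactant at its lowest located minimum, in electronic energy at B3LYP-D3(BJ)/def2-SVP in the gas phase. The two minima are separated by a reaction energy that comes to 2.5 kcal/mol between the reactant and the product, each at its lowest located minimum, in electronic energy at B3LYP-D3(BJ)/def2-SVP in the gas phase.

Now a new functional on the same basis set. That single point yields a barrier of 21.6 kcal/mol above the reactant at its lowest located minimum, in electronic energy at PBE0-D3(BJ)/def2-SVP//B3LYP-D3(BJ)/def2-SVP in the gas phase. For the two ends of the step it has a reaction energy that comes to -1.8 kcal/mol between the reactant and the product, each at its lowest located minimum, in electronic energy at PBE0-D3(BJ)/def2-SVP//B3LYP-D3(BJ)/def2-SVP in the gas phase. With B3LYP-D3(BJ)/def2-SVP as the reference, PBE0-D3(BJ)/def2-SVP//B3LYP-D3(BJ)/def2-SVP moves the barrier, counted from the reactant at its lowest located minimum, by no more than 0.2 kcal/mol, in electronic energy in the gas phase: the two values count as about the same.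

Then the basis set changes and the functional stays. Here the climb comes out as a barrier of 20.8 kcal/mol above the reactant at its lowest located minimum, in electronic energy at PBE0-D3(BJ)/def2-TZVP//B3LYP-D3(BJ)/def2-SVP in the gas phase. This single point also carries a reaction energy that comes to -2.9 kcal/mol between the reactant and the product, each at its lowest located minimum, in electronic energy at PBE0-D3(BJ)/def2-TZVP//B3LYP-D3(BJ)/def2-SVP in the gas phase. With B3LYP-D3(BJ)/def2-SVP as the reference, PBE0-D3(BJ)/def2-TZVP//B3LYP-D3(BJ)/def2-SVP moves the barrier, counted from the reactant at its lowest located minimum, by no more than 0.6 kcal/mol, in electronic energy in the gas phase: the two values count as about the same.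

Last comes a third functional, on that same basis set. The calculation gives a barrier of 24.5 kcal/mol above the reactant at its lowest located minimum, in electronic energy at M06-2X/def2-TZVP//B3LYP-D3(BJ)/def2-SVP in the gas phase. Beside it stands a reaction energy that comes to -0.8 kcal/mol between the reactant and the product, each at its lowest located minimum, in electronic energy at M06-2X/def2-TZVP//B3LYP-D3(BJ)/def2-SVP in the gas phase. With B3LYP-D3(BJ)/def2-SVP as the reference, M06-2X/def2-TZVP//B3LYP-D3(BJ)/def2-SVP gives a barrier, counted from the reactant at its lowest located minimum, that is 3.1 kcal/mol higher, in electronic energy in the gas phase.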